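The forecaster saw the drawn structures, the list of bonds that change, the method and the medium; it saw no energy, no distance and no bond order from the calculation. The starting material is `CC(NN)C(=O)O`, an amino-acid-like molecule in which a hydrazine group hangs on the carbon next to the acid group. With labels the step reads `C[CH:7]([C:8](=O)O)[NH:9][NH2:3]>>[H]/[N:3]=[NH+:9]/[CH-:7]C.O=[CH:8]O`. The carboxyl carbon C8 leaves as formic acid, `O=[CH:8]O`. For that, C7-C8 breaks, N3-H3 breaks and C8-H3 forms. What stays is `[H]/[N:3]=[NH+:9]/[CH-:7]C`, drawn with a positive charge on N9 and a negative charge on C7. The atoms H3, N3, N9, C7 and C8 make a ring of five.

The forecaster reasoned that a ring of five atoms is a cramped frame for handing a hydrogen across. It argued that the receiving carbon already carries a carbonyl group, and it expected a costly step for both reasons. The forecaster thought that the charged fragment would find nothing in the gas phase to screen its charges. It concluded that the step should cost energy overall and that the transition state should therefore look like the products. The forecaster pictured the carbon-carbon bond as largely gone at that point. It expected the hydrogen to be clearly pulled away from nitrogen but not yet settled on carbon.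

Now the geometry. The carbon-carbon bond starts with a C7-C8 distance of 1.53 Å at the reactant end of the path, and the calculation then gives a C7-C8 distance of 2.15 Å at the transition state. On this length: the forecast of 2.15 Å for C7-C8 was exactly right, which counts as a hit. The bond from nitrogen to hydrogen starts with an N3-H3 distance of 1.02 Å at the reactant end of the path, and at the saddle point the calculation finds an N3-H3 distance of 1.33 Å at the transition state. On this length: the forecast of 1.35 Å for N3-H3 was 0.02 Å too long, which counts as a hit. On the other side of the travelling hydrogen the calculation gives a C8-H3 distance of 1.37 Å, against a C8-H3 distance of 1.11 Å at the product end of the path.

How far have the bonds come? A word on terms: by bond order is meant the Wiberg bond order in the IAO basis, by charge the IAO charge, at B3LYP-D3(BJ)/def2-SVP. According to the calculation, C7-C8 has made 64% of its change in bond order at the transition state. For the hydrogen, N3-H3 has made 53% of its change in bond order, and C8-H3 has made 54% of its change in bond order. The calculation also says that on average the three forming and breaking bonds stand at 57% of their change in bond order. On the look of the saddle point: the blind forecast that the transition state would be late does not hold: this is a central transition state.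

What remains is the height of the climb. The convention is this: barriers are counted from the minimum at the reactant end of the path; unless something else is named they are given in electronic energy, in the gas phase, at ωB97M-V/def2-TZVP//B3LYP-D3(BJ)/def2-SVP. The calculation gives a 62.7 kcal/mol barrier in electronic energy above the minimum at the reactant end of the path at ωB97M-V/def2-TZVP//B3LYP-D3(BJ)/def2-SVP in the gas phase. On this height: the blind forecast of 58.0 kcal/mol for the barrier in electronic energy above the minimum at the reactant end of the path at ωB97M-V/def2-TZVP//B3LYP-D3(BJ)/def2-SVP in the gas phase was 4.7 kcal/mol too low.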